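The forecaster could see the two drawn molecules, the ring they give, and the list of bonds that change. It could see no energy, no distance and no orbital of the calculation. The whole step is `C=C[N:6]=[N+:3]=[N-:1].C[C:8](C)=[CH2:7]>>C=C[N:6]1[N:3]=[N:1][CH2:7][C:8]1(C)C`, and partner A is `C=C[N:6]=[N+:3]=[N-:1]`, which bears N1, N3 and N6, and partner B is `[CH2:7]=[C:8](C)C`, which bears C7 and C8. On the drawing, N6 carries the vinyl group and N1 is the free end of the three-nitrogen chain. C7 is the methylene end of the alkene and C8 carries both methyl groups. Two new bonds appear: N6-C8 forms and N1-C7 forms, so a five-membered ring is closed. The product is `C=CN1N=NCC1(C)C`.

From the structures alone the forecaster reasoned that both molecules would have to bend out of their resting shapes to reach the ring. It expected that bending to cost energy and to put a real climb in front of the reaction. The forecaster thought the vinyl group on N6 would help the three-nitrogen chain somewhat, and it thought the methyl groups would help the alkene. It therefore guessed a barrier a little under what it would give an unassisted pair. On the geometry, the forecaster argued that the two methyl groups on C8 should keep N6 further off. It expected the open methylene end to let N1 come closer. The contact at C8 should then be the longer of the two at the saddle point. On the look of the saddle point, the forecaster assumed that additions of this kind would sit about midway between the two sides, and so it guessed a central one.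

Now to the optimised saddle point, where the reacting atoms make a ring of five atoms. It has a single imaginary frequency of 347i cm-1, and the path has a single stage. The contact at the carbon with the two methyl groups comes out as an N6-C8 distance of 2.23 Å at the transition state. For this contact, the forecast of 2.35 Å for N6-C8 is 0.12 Å longer than the calculated value and counts as a hit. At the methylene end the structure has an N1-C7 distance of 2.10 Å. The forecast of 2.15 Å for N1-C7 is 0.05 Å longer than the calculated value and counts as a hit. Both contacts still have some distance to travel, ending at an N6-C8 distance of 1.48 Å at the product end of the path and an N1-C7 distance of 1.48 Å.

A length says only part of what a chemist wants to know about a bond in the making. One convention is needed here: bond orders are Wiberg bond orders in the IAO basis and charges are IAO charges, at B3LYP-D3(BJ)/def2-SVP. By that count N6-C8 has covered 28% of the way to its product bond order at the transition state, and N1-C7 has covered 39% of the way to its product bond order. Over the pair, the two forming bonds have made 33% of their change in bond order on average. On where the saddle point sits along the way, the blind forecast that the transition state would be central does not hold: this is an early transition state.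

What does it cost to get there? A word on the bookkeeping: what follows is enthalpy at ωB97M-V/def2-TZVP on geometries from B3LYP-D3(BJ)/def2-SVP in the gas phase wherever nothing else is named, with each barrier counted from the separated molecules. The bending of the two molecules can be priced separately, and the 22.1 kcal/mol of electronic energy to distort partner A, the 8.0 kcal/mol of electronic energy to distort partner B and the electronic interaction energy of -16.3 kcal/mol between them add up to the barrier of 13.8 kcal/mol in electronic energy above the separated molecules at B3LYP-D3(BJ)/def2-SVP in the gas phase. The height of the climb depends on the method used for the energy: keeping the structures of the saddle point and of the minima on both sides as B3LYP-D3(BJ)/def2-SVP gave them, the barrier in enthalpy above the separated molecules in the gas phase is 14.3 kcal/mol at B3LYP-D3(BJ)/def2-SVP, 19.7 kcal/mol at B3LYP/6-31G(d), 23.7 kcal/mol at M06-2X/def2-TZVP, 14.3 kcal/mol at PBE0-D3(BJ)/def2-SVP and 21.3 kcal/mol at ωB97M-V/def2-TZVP. Beyond the saddle point the ring closure comes with a -28.2 kcal/mol reaction energy in enthalpy between the separate, relaxed molecules of the two sides at ωB97M-V/def2-TZVP//B3LYP-D3(BJ)/def2-SVP in the gas phase. The climb itself comes out as a barrier of 21.3 kcal/mol in enthalpy above the separated molecules at ωB97M-V/def2-TZVP//B3LYP-D3(BJ)/def2-SVP in the gas phase. Against that figure, the blind forecast of 19.0 kcal/mol for the barrier in enthalpy above the separated molecules at ωB97M-V/def2-TZVP//B3LYP-D3(BJ)/def2-SVP in the gas phase lies 2.3 kcal/mol under the calculated value.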